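`COC[N:2]=[N+:4]=[N-:3].COC(=O)[C:6]#[C:1]C(F)(F)F`

Start with the alkyne: C6 carries the ester group and C1 carries the trifluoromethyl group. And the azide? N2 carries the methoxymethyl group, N4 is the central nitrogen and N3 is the terminal one. Here is the step as drawn: `COC[N:2]=[N+:4]=[N-:3].COC(=O)[C:6]#[C:1]C(F)(F)F>>COC[n:2]1[n:4][n:3][c:6](C(=O)OC)[c:1]1C(F)(F)F`. The step drawn here, read from left to right, is a 1,3-dipolar cycloaddition of an azide to an alkyne. Which bonds must form? Two of them, N2-C1 and N3-C6. The product holds a ring of five atoms.

How high should the barrier be? The forecaster reasoned that the ester group and the trifluoromethyl group would make the alkyne a very electron-poor partner. It reasoned that donation from the azide into the alkyne would lower the barrier. The forecaster argued that bending both substituents out of linearity would work against this. It thought that the trifluoromethyl and methoxymethyl groups on adjacent ring atoms would also oppose the reaction. It judged that the balance would leave the barrier somewhat below that of a plain alkyne with an alkyl azide. And the reaction energy? The forecaster expected a strongly exothermic step, with a weak triple bond and an azide giving way to a ring with two new sigma bonds. It reasoned that lost ester conjugation and the substituents on the ring would give back some of that gain.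

Now to the numbers. Here the level is ωB97M-V/def2-TZVP//B3LYP-D3(BJ)/def2-SVP in the gas phase, energies are told in electronic energy and a barrier is measured from the separated molecules, save where something else is named. For this saddle point the calculation finds a barrier of 11.9 kcal/mol in electronic energy above the separated molecules at ωB97M-V/def2-TZVP//B3LYP-D3(BJ)/def2-SVP in the gas phase. The blind forecast of 16.0 kcal/mol for the barrier in electronic energy above the separated molecules at ωB97M-V/def2-TZVP//B3LYP-D3(BJ)/def2-SVP in the gas phase was 4.1 kcal/mol too high.

What happens as you change the kind of energy? Next on the ladder stands a barrier of 12.6 kcal/mol in electronic energy with zero-point energy above the separated molecules at ωB97M-V/def2-TZVP//B3LYP-D3(BJ)/def2-SVP in the gas phase. Enthalpy comes after that, with a barrier of 12.2 kcal/mol in enthalpy above the separated molecules at ωB97M-V/def2-TZVP//B3LYP-D3(BJ)/def2-SVP in the gas phase. The free energy of activation is the free-energy gap between the saddle point and the starting molecules, the quantity on which a rate depends. Its harmonic value is a barrier of 26.8 kcal/mol in free energy (harmonic, 1 atm) above the separated molecules at ωB97M-V/def2-TZVP//B3LYP-D3(BJ)/def2-SVP in the gas phase. Change the treatment of the low modes and you have a barrier of 27.1 kcal/mol in free energy (low modes after Grimme, 1 atm) above the separated molecules at ωB97M-V/def2-TZVP//B3LYP-D3(BJ)/def2-SVP in the gas phase. Change the standard state and the harmonic figure becomes a barrier of 24.9 kcal/mol in free energy (harmonic, 1 M) above the separated molecules at ωB97M-V/def2-TZVP//B3LYP-D3(BJ)/def2-SVP in the gas phase. With both changes you arrive at a barrier of 25.2 kcal/mol in free energy (low modes after Grimme, 1 M) above the separated molecules at ωB97M-V/def2-TZVP//B3LYP-D3(BJ)/def2-SVP in the gas phase.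

Now keep the geometries and change the method. On the geometries optimised at B3LYP-D3(BJ)/def2-SVP, the saddle point's and those of the minima on both sides, the barrier in electronic energy above the separated molecules in the gas phase comes to 6.2 kcal/mol at B3LYP-D3(BJ)/def2-SVP, 5.9 kcal/mol at PBE0-D3(BJ)/def2-SVP, 11.9 kcal/mol at ωB97X-D/6-311+G(d,p), 9.6 kcal/mol at ωB97X-D/def2-SVP and 11.9 kcal/mol at ωB97M-V/def2-TZVP. Which way does each change go? In electronic energy in the gas phase, the change from B3LYP-D3(BJ)/def2-SVP to PBE0-D3(BJ)/def2-SVP//B3LYP-D3(BJ)/def2-SVP moves the barrier, counted from the separated molecules, by 0.3 kcal/mol: the two values count as about the same. Next, in electronic energy in the gas phase, the change from B3LYP-D3(BJ)/def2-SVP to ωB97X-D/def2-SVP//B3LYP-D3(BJ)/def2-SVP raises the barrier, counted from the separated molecules, by 3.4 kcal/mol. Then, in electronic energy in the gas phase, the change from B3LYP-D3(BJ)/def2-SVP to ωB97X-D/6-311+G(d,p)//B3LYP-D3(BJ)/def2-SVP raises the barrier, counted from the separated molecules, by 5.7 kcal/mol.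

What does a continuum solvent do? At B3LYP-D3(BJ)/def2-SVP, in electronic energy, a conductor-like polarizable continuum model of acetonitrile in place of the gas phase raises the barrier, counted from the separated molecules, by 1.2 kcal/mol. Now swap the model: at B3LYP-D3(BJ)/def2-SVP, in electronic energy, the SMD (solvation model based on density) continuum model of acetonitrile in place of the gas phase moves the barrier, counted from the separated molecules, by 0.2 kcal/mol: the two values count as about the same. Swap the solvent: at B3LYP-D3(BJ)/def2-SVP, in electronic energy, a conductor-like polarizable continuum model of toluene in place of the gas phase moves the barrier, counted from the separated molecules, by 0.7 kcal/mol: the two values count as about the same. And with the last of the four, at B3LYP-D3(BJ)/def2-SVP, in electronic energy, the SMD (solvation model based on density) continuum model of toluene in place of the gas phase moves the barrier, counted from the separated molecules, by 0.2 kcal/mol: the two values count as about the same.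

Where does the step lead? The path closes with a -72.0 kcal/mol reaction energy in electronic energy between the minima at the two ends of the path at ωB97M-V/def2-TZVP//B3LYP-D3(BJ)/def2-SVP in the gas phase. The geometries' own method gives a -69.0 kcal/mol reaction energy in electronic energy between the minima at the two ends of the path at B3LYP-D3(BJ)/def2-SVP in the gas phase. The free molecules give a -79.0 kcal/mol reaction energy in electronic energy between the separate, relaxed molecules of the two sides at ωB97M-V/def2-TZVP//B3LYP-D3(BJ)/def2-SVP in the gas phase. The blind forecast of -58.0 kcal/mol for the reaction energy in electronic energy between the separate, relaxed molecules of the two sides at ωB97M-V/def2-TZVP//B3LYP-D3(BJ)/def2-SVP in the gas phase was 21.0 kcal/mol too high.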